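In `c1ccc([N-:2][N+:3]#[CH:9])cc1` a phenyl ring sits on N2, which carries the formal negative charge. N3, with the formal positive charge, stands between N2 and C9, and C9 bears one hydrogen and is joined to N3 by a triple bond. In `COC[C:5]#[N:6]` a methoxymethyl group sits on C5, and C5 is joined to the terminal nitrogen N6 by a triple bond. The reaction as drawn is `c1ccc([N-:2][N+:3]#[CH:9])cc1.COC[C:5]#[N:6]>>COC[c:5]1[n:2](-c2ccccc2)[n:3][cH:9][n:6]1`. The step drawn here, read from left to right, is a 1,3-dipolar cycloaddition of a nitrile imine to a nitrile. The chain of N2, N3 and C9 has its ends at N2 and C9, and these ends add across the triple bond between C5 and N6. Two bonds form: C9-N6 and N2-C5. C9-N3 and N6-C5, each drawn triple in the reactants, become bonds of a new five-membered ring made up of N2, N3, C9, N6 and C5. In this ring no atom has a formal charge: N2 bears the phenyl ring, C5 the methoxymethyl group and C9 its hydrogen, while N3 and N6 carry no substituent. Counted from the separated molecules: electronic energies, gas phase, geometries from B3LYP-D3(BJ)/def2-SVP throughout. At B3LYP/def2-SVP this step's barrier is 8.6 kcal/mol, at B3LYP-D3(BJ)/def2-SVP 3.1 kcal/mol: a move by -5.5 kcal/mol. In its class, 39 steps computed alike, the same change comes to -5.7 kcal/mol in the median and to between -6.8 kcal/mol and -4.6 kcal/mol in eight of ten: this step lies inside that span. The barrier at B3LYP-D3(BJ)/def2-SVP of a next step computed alike is estimated by its barrier at B3LYP/def2-SVP with the class's median added, give or take 1.1 kcal/mol: eight of ten or more of the counted steps lay inside. Taken as it is, this step's barrier at B3LYP/def2-SVP misses the one at B3LYP-D3(BJ)/def2-SVP by 5.5 kcal/mol; the sum with the median, 2.9 kcal/mol, is 0.2 kcal/mol off, within the allowance. The 39 steps counted include this step.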